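In the reaction `CC(C)(C)O[C:4]1=[C:10](C)[C:7](=[O:5])[C:2](=[O:1])[O:9]1>>CC(C)(C)O[C:4]([C:10](C)=[C:7]=[O:5])=[O:9].[C-:2]#[O+:1]`, a tert-butoxy group sits on C4 and a methyl group on C10, the two ends of the carbon-carbon double bond of the ring. As drawn, from left to right, this step is a loss of carbon monoxide from a furan-2,3-dione to an alpha-oxoketene. The reactant `C[C:10]1=[C:4](OC(C)(C)C)[O:9][C:2](=[O:1])[C:7]1=[O:5]` is a five-membered ring of four carbons and one oxygen. Two neighbouring carbonyl carbons stand in that ring: the ketone carbon C7, which carries O5, and the ester-type carbon C2, which carries O1 and is joined to the ring oxygen O9. The product side holds two molecules, the open-chain ketene `C[C:10](=[C:7]=[O:5])[C:4](=[O:9])OC(C)(C)C` and carbon monoxide `[C-:2]#[O+:1]`. Two bonds break, O9-C2 and C2-C7, and both belong to C2, which departs with O1 as the carbon monoxide. No pair of atoms that stands apart in the reactant is bonded on the product side. O9-C4 rises to a double bond, and O9 becomes the carbonyl oxygen of the tert-butyl ester. C10-C4 drops to a single bond. C7-C10 rises to a double bond, and C7 becomes the central carbon of the ketene, with double bonds to C10 and O5. C2-O1 rises to a triple bond, and the drawing of the small product puts a formal negative charge on C2 and a formal positive charge on O1. Throughout this class one molecule becomes two; for both reaction energies the reactant side's energy is taken off the product side's: a difference between the separate, relaxed molecules of the two sides; energies, geometries and harmonic frequencies alike come from B3LYP-D3(BJ)/def2-SVP, gas phase. This step's reaction energy is 11.6 kcal/mol in electronic energy and 8.0 kcal/mol with zero-point energy: a correction of -3.6 kcal/mol. Splitting one molecule into two turns some vibrations into free motion; each vibration holds zero-point energy even at absolute zero, and the product side carries less of that energy. Leaving the class aside and counting all 8,144 computed steps in which one molecule becomes two, none larger than 24 non-hydrogen atoms, -3.8 kcal/mol is the median correction, and from -5.0 kcal/mol to -2.4 kcal/mol lie four in five; for a step whose class is not counted, that gives: electronic reaction energy less 3.8 kcal/mol, margin 1.4 kcal/mol. Within the class, over 350 counted steps, the correction has its median at -4.3 kcal/mol; -4.5 kcal/mol to -3.9 kcal/mol holds four of five; this step's own correction lies over that range. The reaction energy with zero-point energy of a further step of this class is estimated by its electronic reaction energy less 4.3 kcal/mol, the margin being 0.4 kcal/mol (how far that range reaches from its median); such a margin covers the correction alone and says nothing of how accurate either reaction energy is. This step by the coarser rule: 7.8 kcal/mol, against 8.0 kcal/mol from the calculation, a gap of 0.2 kcal/mol, inside that rule's margin of 1.4 kcal/mol. By the class's rule the estimate is 11.6 kcal/mol less 4.3 kcal/mol, or 7.3 kcal/mol: a gap of 0.7 kcal/mol to the computed 8.0 kcal/mol, outside that rule's margin of 0.4 kcal/mol; of the two the rule by the count of molecules lands nearer. On the same geometries the more reliable ωB97M-V/def2-TZVP gives this step an electronic reaction energy of +4.2 kcal/mol.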